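Question: what happens in the step `C=C[N:3](N)[O:9][CH2:2]C>>C=C[N+:3](N)([O-:9])[CH2:2]C`, and where does its barrier stand among those of its class? As drawn, N3 carries a vinyl group, an amino group and O9, and O9 carries C2, the methylene end of an ethyl group. What changes in this step is this: a carbon-nitrogen bond forms and a carbon-oxygen bond breaks; the class of this step holds steps that start from one molecule, taken from two public data sets and computed anew, that share one pattern of such changes with it. In the steps of one class the same bonds change and the same ones share an atom; the members have at most 10 non-hydrogen atoms. The reactant `C=C[N:3](N)[O:9][CH2:2]C` is one uncharged open chain: N3 has three single bonds, O9 has two, and C2 has O9, a methyl carbon and two hydrogens as its neighbours. The vinyl group is attached to N3 through one of its two alkene carbons, and the amino nitrogen bears two hydrogens, which places an unsaturated carbon and a second nitrogen directly on the atom that receives C2. N3 and O9 are bonded to each other, so the two atoms that C2 leaves and joins are direct neighbours in the reactant. C2-O9 breaks and the new bond C2-N3 forms in the same step, and C2 is the only carbon that changes a partner. In the product `C=C[N+:3](N)([O-:9])[CH2:2]C`, C2-N3 is the new bond: N3 now has four single bonds and bears a formal positive charge, and O9, bound to N3 alone, bears a formal negative charge, with the molecule uncharged overall. In this class one molecule passes through the saddle point; level, geometries and harmonic frequencies: B3LYP-D3(BJ)/def2-SVP; an ideal gas, 298.15 K, 1 atm; barriers count from the minimum at the reactant end of the path. A free energy of activation holds more than the electronic barrier: the changes in zero-point energy and thermal enthalpy, and the entropy change times minus the temperature. A correction of -2.1 kcal/mol leads from this step's barrier of 75.9 kcal/mol in electronic energy to 73.8 kcal/mol in free energy. Taken alone the entropy term amounts to -0.2 kcal/mol; with one molecule, translation is kept and rotation nearly so, and what changes is vibration. In the 111 steps counted for this class the median correction is -1.6 kcal/mol, four in five from -2.4 kcal/mol to -0.5 kcal/mol; this step's correction lies inside that range. Taking 1.6 kcal/mol off the electronic barrier of each of these steps gave the one in free energy to within 1.1 kcal/mol in at least four cases in five: the margin to keep. What the median correction gives here, 74.3 kcal/mol, misses the computed 73.8 kcal/mol by 0.5 kcal/mol: inside the margin.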